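`C[Si](C)(C)c1ccc[c:4]([O:7][C:6](C)=[S:9])c1`

The step has to make the bond C4-S9 and to break the bond C4-O7: `C[Si](C)(C)c1ccc[c:4]([O:7][C:6](C)=[S:9])c1>>C[Si](C)(C)c1ccc[c:4]([S:9][C:6](C)=[O:7])c1`. As drawn, from left to right, this step is a 1,3 shift of an aryl group from oxygen to sulfur in O-aryl thiono compounds. On the left, C4 is a ring carbon that carries O7, O7 is joined to C6, and C6 bears a methyl group and a double bond to S9. On the right, C4 carries S9, S9 is joined to C6, and C6 bears the same methyl group and a double bond to O7. In the reactant the way from C4 to S9 therefore runs through O7 and C6, and the atoms O7, C6 and S9 form one chain on both sides of the arrow. What changes is the end of that chain that holds the ring at C4. C6 is bonded to O7 and to S9 on both sides, so only the drawn order of these two bonds differs. The O7-C6 bond rises to a double bond, and the C6-S9 bond drops to a single bond, in the same step. The ring itself stays as drawn, and its trimethylsilyl group stands meta to C4 on both sides.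

The passage of the ring from O7 to S9 is followed here through energies and bond orders. What follows is electronic energy at B3LYP-D3(BJ)/def2-SVP in the gas phase, with each barrier counted from the minimum at the reactant end of the path, wherever nothing else is named. Bond orders are Wiberg bond orders in the IAO basis. The atoms to watch along the way are S9 and O7, each seen from C4. In the calculation, 2% of the way along the stretch of the path in which the bonds change, the electronic energy at B3LYP-D3(BJ)/def2-SVP in the gas phase lies 16.2 kcal/mol above the minimum at the reactant end of the path; C4-S9 measures 2.60 Å (bond order 0.06), C4-O7 measures 1.47 Å (0.89). Where does the transition state lie? The transition state is reached at 48% of the stretch of the path in which the bonds change. How high is the barrier at that place? The calculation gives a barrier that comes to 41.8 kcal/mol above the minimum at the reactant end of the path, in electronic energy at B3LYP-D3(BJ)/def2-SVP in the gas phase. Beside it stands a barrier that comes to 44.0 kcal/mol above the minimum at the reactant end of the path, in electronic energy at ωB97M-V/def2-TZVP//B3LYP-D3(BJ)/def2-SVP in the gas phase. How far have the two changing bonds at C4 come there? Early or late is judged here by the bond orders: on average the two forming and breaking bonds have come 53% of their way at the transition state (early under 40%, late over 60%), which makes it central; the place on the way, in per cent of the stretch, is a second measure. Along the path the bonds change in one stage. The bonds to read again are C4-S9 and C4-O7. At the saddle point, 48% of the way along the stretch of the path in which the bonds change, the electronic energy at B3LYP-D3(BJ)/def2-SVP in the gas phase lies 41.8 kcal/mol above the minimum at the reactant end of the path; C4-S9 measures 2.31 Å (bond order 0.52), C4-O7 measures 1.88 Å (0.42). The path goes on beyond the point at 48% of that stretch: the energy there is still 52.8 kcal/mol above the minimum at the product end of the path. The step as computed carries a reaction energy of -11.0 kcal/mol between the minima at the two ends of the path, in electronic energy at B3LYP-D3(BJ)/def2-SVP in the gas phase.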